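`C(C1=C(C)NC(C)=C([C@@H]1c1[c:5](nc([nH]1)CC)[Cl:3])C(OCc1ccccc1)=O)(OCC)=O.C[NH:8]C`

C5-N8 and C5-Cl3 are the two bonds at stake in `C(C1=C(C)NC(C)=C([C@@H]1c1[c:5](nc([nH]1)CC)[Cl:3])C(OCc1ccccc1)=O)(OCC)=O.C[NH:8]C>>C(=O)(C1[C@@H](c2[c:5](nc(CC)[nH]2)[NH+:8](C)C)C(=C(NC=1C)C)C(=O)OCc1ccccc1)OCC.[Cl-:3]`. The substrate carries a five-membered ring with two nitrogens, and the step concerns one carbon of that ring. C5 belongs to this ring and bears Cl3. N8 is the nitrogen of the dimethylamine, with two methyl groups and one hydrogen. On the right, C5-N8 forms and C5-Cl3 breaks: N8 bears a positive formal charge, and Cl3 stands alone as chloride with a negative formal charge.

The change drawn is an attack of a neutral amine at a chlorine-bearing heteroaryl carbon.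

How high is the saddle point between these two sides? In which kind of energy is that height given, and from what is it counted?

For the bare number, the scale is gas-phase electronic energy, from the separate molecules, save where noted. A neural network potential named OrbMol v2 produced both geometries and energies. In the calculation this step has a barrier of 36.3 kcal/mol, in electronic energy, above the isolated molecules. The barrier is that of a single initial conformer.

What happens to that number when the vibrations of the molecules enter and the energy becomes a free energy? The treatment of low modes after Grimme gives each vibration an entropy between that of a harmonic oscillator and that of a free rotor, closer to the rotor the softer the vibration, while zero-point energy and enthalpy stay harmonic. In free energy (low modes treated after Grimme, at 298 K and 1 atm), the barrier counted from the separated molecules is 13.4 kcal/mol higher than in electronic energy. Stated as a free energy, the step has a barrier of 49.7 kcal/mol, in free energy, above the separated molecules.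

From where is the barrier counted? The two reacting species offer two references: the molecules apart, or the two molecules held beside each other in one minimum. From the two partners' complex the electronic barrier is 7.4 kcal/mol higher than from the separated molecules. The same saddle point stands at a barrier of 43.7 kcal/mol, in electronic energy, above the complex of the two partners. Its free-energy counterpart is a barrier of 44.3 kcal/mol, in free energy, above the two partners' complex.

Where does the step lead? This step has a -20.0 kcal/mol reaction energy, in electronic energy, between the two end minima, the products staying together as an ion pair (a count that starts at the reactant complex). The potential was built to copy ωB97M-V in def2-TZVPD. To agree with DFT on steps of this kind, the energy of the saddle point was lowered by three tenths of a kcal/mol.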